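Seeing `O=c1[c:7](c(cnn1C(C)(C)C)OCc1sc(-c2ccc(cc2)F)nn1)[Cl:6].[O-:4][c:9]1ccccc1>>c1cc(F)ccc1-c1nnc(COc2[c:7](c(n(C(C)(C)C)nc2)=O)[O:4][c:9]2ccccc2)s1.[Cl-:6]`, the forecaster thought that the ring should be activated toward attack at C7. In kind, the step is an attack of an anionic nucleophile at an aromatic carbon that carries a halogen. As drawn, C7 carries the chlorine in the substrate, one neighbour of C7 is the ring carbonyl carbon, and the other neighbour bears the ether oxygen. C7-O4 forms and C7-Cl6 breaks.

The forecaster reasoned that attack at C7 would push electrons onto the neighbouring ring carbon and on to a ring nitrogen. It argued that those electrons would not reach the carbonyl oxygen directly, so the activation should be limited. The adjacent alkoxy group was thought to donate electrons into the ring, and that should slightly disfavour addition. The forecaster judged the phenoxide a delocalised and rather soft anion, which would make it only a moderate nucleophile. The forecaster reasoned that contacts between the two partners must be partly given up at the saddle point. Chloride should be a good leaving group, and the forecaster inferred that the ring would stabilise a tetrahedral adduct only weakly. It expected a concerted or nearly concerted step. C7-O4 should be clearly longer at the transition state than in the product, and C7-Cl6 should be moderately stretched. The forecaster concluded with a figure for the barrier and one for each of these two lengths.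

The neural network potential OrbMol v2 provided both energies and geometries. In what follows, the zero is the partners' complex, in gas-phase electronic energy. The step as a whole comes with a -14.6 kcal/mol reaction energy, between the two end minima, with the products still together as one complex. For the height of the saddle point, the computation shows a barrier of 23.5 kcal/mol. The blind guess of 14.0 kcal/mol for the barrier lay 9.5 kcal/mol too low. One arrangement and conformer of the partners was followed, and a lower one is not ruled out.

GFN2-xTB yielded both the charges and the Wiberg bond orders. The phenoxide has given up electron density at the saddle point, and the substrate has taken up electron density at the transition state. The saddle point has a C7-O4 bond order of 0.48 at the transition state, a C7-Cl6 bond order of 0.93 and a C9-O4 bond order of 1.17.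

Now the distances of the two bonds. The product shows a C7-O4 length of 1.37 Å at the product end of the path, and the saddle point shows C7-O4 measuring 1.80 Å in the transition structure. The forecast of 1.85 Å for C7-O4 came out 0.05 Å too long. On the side of the chlorine, the reactant has C7-Cl6 at 1.72 Å at the start of the path, and the saddle point has C7-Cl6 at 1.77 Å at the transition state. The guess of 2.05 Å for C7-Cl6 lay 0.28 Å too long. The potential aims to copy ωB97M-V/def2-TZVPD. A shift fitted to DFT on related steps lowered the energy of the saddle point by three tenths of a kcal/mol.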